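`CO[C:5]1=[CH:6][C:4](=O)[C@@H:8]1OC(F)(F)F>>CO/[C:5]([CH:6]=[C:4]=O)=[CH:8]/OC(F)(F)F`

`CO[C:5]1=[CH:6][C:4](=O)[C@@H:8]1[Si](C)(C)C>>CO/[C:5]([CH:6]=[C:4]=O)=[CH:8]/[Si](C)(C)C`

The two reactions drawn here belong to one class: read from left to right, each is an electrocyclic ring opening of a cyclobutenone to a vinylketene.

In both the trifluoromethoxy member and the trimethylsilyl member, the reactant has the same core: a four-membered ring that holds a ketone carbonyl, a carbon-carbon double bond and one saturated ring carbon, with a methoxy group on one of the alkene carbons. In the labels, C4 is the carbonyl carbon, C5 bears the methoxy group, C6 bears a hydrogen, and C8 is the saturated carbon, which bears a hydrogen and the varied group. In both members, the bond that breaks is C4-C8, the ring bond between the carbonyl carbon and the saturated carbon, and no new bond forms between separate atoms. As drawn, C6-C5 drops to a single bond, while C5-C8 and C4-C6 each rise to a double bond. The one group that is changed stands on C8: it is joined through oxygen in the trifluoromethoxy member and through silicon in the trimethylsilyl member. It therefore sits directly on a reacting atom, one that loses its ring bond to C4. Each product is an open-chain vinylketene: C4 is the ketene carbon, joined through C6 to C5, and C5 carries the methoxy group and is double-bonded to C8, which holds the varied group.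

All barriers here are electronic energies from one level, B3LYP-D3(BJ)/def2-SVP; no structure is optimised anew in the solvent model: the geometries are the gas-phase ones; a barrier means, for both members, the height above the reactant at its lowest located minimum; at 1.0 kcal/mol or less a gap counts as too close to call. The barriers in the gas phase are 29.5 kcal/mol for the trifluoromethoxy member and 21.1 kcal/mol for the trimethylsilyl member; the trimethylsilyl member's is the lower by 8.4 kcal/mol. In a conductor-like polarizable continuum model of toluene, the trifluoromethoxy member has a barrier of 30.7 kcal/mol and the trimethylsilyl member one of 22.3 kcal/mol; the trimethylsilyl member's is the lower by 8.4 kcal/mol. With the change of medium the trifluoromethoxy member's barrier moves by +1.2 kcal/mol and the trimethylsilyl member's by +1.2 kcal/mol: taken as the trimethylsilyl member's barrier less the trifluoromethoxy member's, the gap is -8.4 kcal/mol before the change and after, the same to the tenth. With 350 pairs of 307 reactions of this class counted, a barrier's move has a median size of 0.8 kcal/mol, a gap's move one of 0.2 kcal/mol, and eight of ten gaps move by no more than 0.4 kcal/mol; 237 of the pairs have a gap that is called in the gas phase: in the conductor-like model of toluene the order is kept in 224 of these, turned round in none and too close to call in 13; this pair is among those counted. As for a further pair of this class, carry the gap over from the gas phase to the conductor-like model of toluene unchanged and allow 0.4 kcal/mol, which covers eight cases of ten; the barriers themselves move at least twice as far: 0.8 kcal/mol in the median against 0.2 kcal/mol; these numbers leave aside how near the continuum model comes to the truth. This pair's own move of the gap, 0.0 kcal/mol, lies within the 0.4 kcal/mol that covers eight cases of ten; the order of the two holds, with the trimethylsilyl member the lower in the gas phase as in the conductor-like model of toluene.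

How often such an estimate holds was counted on some computed cases of the class; for further cases it may hold less often.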